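`C/[C-:8]=[O+:2]/[C:7](N)=O.[H][H]`

Four bonds do the work in this step. C8-Ha forms and C7-Hb forms, while Ha-Hb breaks and O2-C7 breaks. The whole change is `C/[C-:8]=[O+:2]/[C:7](N)=O.[H][H]>>C[CH:8]=[O:2].N[CH:7]=O`.

Read the starting material `C/[C-:8]=[O+:2]/[C:7](N)=O` as drawn. C8 carries a methyl group and a formal negative charge, and it is double-bonded to O2, which carries the formal positive charge. O2 is also tied to C7, the carbon of a carbamoyl group, with its own carbonyl oxygen and an amino group. The other reactant is dihydrogen, `[H][H]`. One hydrogen atom, Ha, goes to C8; the other, Hb, goes to C7. Once O2-C7 is lost the molecule falls into two neutral products: `C[CH:8]=[O:2]`, which keeps C8 and O2, and `N[CH:7]=O`, which keeps C7 with its new hydrogen.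

At the saddle point the reacting atoms C8, O2, C7, Hb and Ha form a ring of five.

What I want to know as someone who reads such numbers in papers is simple. How high is the climb from the two separate molecules to that saddle point? How much energy does the step give back? And how much do these answers move when the same geometries are handed to another level?

A word on conventions: what follows is electronic energy at B3LYP-D3(BJ)/def2-SVP in the gas phase wherever nothing else is named, with each barrier counted from the separated molecules. The saddle point and the minima on both sides were optimised at that level, and every other level is a single point on those geometries.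

At the geometry's own level the calculation gives a barrier in electronic energy above the separated molecules at B3LYP-D3(BJ)/def2-SVP in the gas phase that comes to 25.0 kcal/mol. For the whole step it gives a reaction energy in electronic energy between the separate, relaxed molecules of the two sides at B3LYP-D3(BJ)/def2-SVP in the gas phase that comes to -56.6 kcal/mol.

Next, the same name with the dispersion term left off. Here the calculation gives a barrier in electronic energy above the separated molecules at B3LYP/def2-SVP//B3LYP-D3(BJ)/def2-SVP in the gas phase that comes to 27.1 kcal/mol. As for the shift, set against B3LYP-D3(BJ)/def2-SVP, B3LYP/def2-SVP//B3LYP-D3(BJ)/def2-SVP raises the barrier, counted from the separated molecules, by 2.2 kcal/mol, both in electronic energy in the gas phase. The step as a whole comes out with a reaction energy in electronic energy between the separate, relaxed molecules of the two sides at B3LYP/def2-SVP//B3LYP-D3(BJ)/def2-SVP in the gas phase that comes to -58.2 kcal/mol.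

Now the two levels with the triple-zeta basis set. What do they make of the climb? One of them gives a barrier in electronic energy above the separated molecules at M06-2X/def2-TZVP//B3LYP-D3(BJ)/def2-SVP in the gas phase that comes to 33.1 kcal/mol. In the comparison, set against B3LYP-D3(BJ)/def2-SVP, M06-2X/def2-TZVP//B3LYP-D3(BJ)/def2-SVP raises the barrier, counted from the separated molecules, by 8.2 kcal/mol, both in electronic energy in the gas phase. For the step as a whole the calculation gives a reaction energy in electronic energy between the separate, relaxed molecules of the two sides at M06-2X/def2-TZVP//B3LYP-D3(BJ)/def2-SVP in the gas phase that comes to -55.8 kcal/mol.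

The remaining level gives a barrier in electronic energy above the separated molecules at ωB97M-V/def2-TZVP//B3LYP-D3(BJ)/def2-SVP in the gas phase that comes to 31.7 kcal/mol. For the step as a whole it gives a reaction energy in electronic energy between the separate, relaxed molecules of the two sides at ωB97M-V/def2-TZVP//B3LYP-D3(BJ)/def2-SVP in the gas phase that comes to -55.8 kcal/mol. As for its barrier, set against B3LYP-D3(BJ)/def2-SVP, ωB97M-V/def2-TZVP//B3LYP-D3(BJ)/def2-SVP raises the barrier, counted from the separated molecules, by 6.8 kcal/mol, both in electronic energy in the gas phase.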